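`COC(=O)C[N:2]=[N+:1]=[N-:9].CCS(=O)(=O)[C:3]#[N:6]`

Two bonds have to be made, N2-C3 and N9-N6, and none has to be broken outright, in the reaction `COC(=O)C[N:2]=[N+:1]=[N-:9].CCS(=O)(=O)[C:3]#[N:6]>>CCS(=O)(=O)[c:3]1[n:2](CC(=O)OC)[n:1][n:9][n:6]1`. As drawn, from left to right, this step is a 1,3-dipolar cycloaddition of an organic azide to a cyano group. The azide is the methyl ester of azidoacetic acid: a methylene carbon stands between the ester group and a chain of three nitrogen atoms. N2 is the chain atom bonded to the methylene carbon, N1 is the middle atom with the formal positive charge, and N9 is the terminal atom with the formal negative charge. The partner is ethanesulfonyl cyanide. Its C3 is bonded to the sulfur of the ethylsulfonyl group and, by a triple bond, to N6, while the sulfur carries two oxygen atoms and an ethyl group. The new bond N2-C3 joins the substituted end of the azide chain to the sulfur-bearing carbon of the cyano group. The new bond N9-N6 joins the terminal end of the chain to the nitrogen of the cyano group, and N1 takes no new partner. C3-N6, triple in the cyano group, becomes a bond of the new ring and is triple no longer. The product is a tetrazole, a five-membered ring of one carbon and four nitrogen atoms with no formal charges left on N1 and N9. In it C3 bears the ethylsulfonyl group, and N2 bears the methylene carbon with its ester group. Measured from the separated molecules, the two barriers share one level, B3LYP-D3(BJ)/def2-SVP, which also gave geometries and harmonic frequencies; each gas counts as ideal, 1 atm, 298.15 K; in this class two molecules meet at the saddle point. A free energy of activation holds more than the electronic barrier: the changes in zero-point energy and thermal enthalpy, and the entropy change times minus the temperature. In electronic energy the barrier is 4.0 kcal/mol, in free energy 18.6 kcal/mol: this step's correction comes to +14.6 kcal/mol. +14.0 kcal/mol is the entropy term by itself: where two molecules moved and turned freely, one unit does so at the saddle point, and the rest has become vibration. 31 steps counted for the class: a median correction of +13.6 kcal/mol, four in five between +12.8 kcal/mol and +14.3 kcal/mol; this step's correction lies over that range. With 13.6 kcal/mol added, the electronic barrier met the barrier in free energy within 0.8 kcal/mol in at least four of five counted steps; the same serves for a further step of the class. This step's own sum, 17.6 kcal/mol, misses the computed 18.6 kcal/mol by 1.0 kcal/mol: outside the margin.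

How often such an estimate holds was counted on some computed cases of the class; for further cases it may hold less often.

On the same geometries the more reliable ωB97M-V/def2-TZVP gives this step an electronic barrier of 12.9 kcal/mol.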